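`c1cc([S@@:8]([S:1][CH3:3])=[O:5])ccn1`

H3-O5 has to form, and H3-C3 and S1-S8 have to break, in the step `c1cc([S@@:8]([S:1][CH3:3])=[O:5])ccn1>>[CH2:3]=[S:1].c1cc([S:8][OH:5])ccn1`. The step drawn here, read from left to right, is a syn elimination of a thiosulfinate over five centres, giving a thiocarbonyl compound and a sulfenic acid.

Read the left side atom by atom. S8 carries the pyridine ring, the oxygen O5 and the sulfur S1. S1 in turn carries the methyl carbon C3, and H3 is one of the hydrogens on that carbon. On the right side S8 still holds the ring and O5, and the former H3 now sits on O5 in the sulfenic acid. C3 and S1 leave as the thiocarbonyl compound, in which C3-S1 rises to a double bond, while S8-O5 drops to a single bond in the sulfenic acid. The hydrogen has to cross from C3 to O5, and the two sulfur atoms have to part.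

Two matters stay open on the way: where the transition state lies on the path, and whether the bonds change together or one after the other.

For the heights along the way, unless something else is named, barriers are counted from the minimum at the reactant end of the path and given in electronic energy, in the gas phase, at B3LYP-D3(BJ)/def2-SVP. For the changing bonds, bond orders are Wiberg bond orders in the IAO basis.

Take H3 and its distance to O5, and S1-S8 beside it. In the calculation, the point at 2% of the stretch of the path in which the bonds change has an electronic energy at B3LYP-D3(BJ)/def2-SVP in the gas phase of 2.3 kcal/mol above the minimum at the reactant end of the path, with 2.01 Å for H3-O5 (bond order 0.05), 1.11 Å for H3-C3 (0.90), 2.28 Å for S1-S8 (0.70).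

Where does the transition state lie? 57% of the stretch of the path in which the bonds change lies before the transition state.

How high does it stand? The path has a barrier that comes to 17.7 kcal/mol in electronic energy above the minimum at the reactant end of the path at B3LYP-D3(BJ)/def2-SVP in the gas phase. Beside it stands a barrier that comes to 29.4 kcal/mol in electronic energy above the minimum at the reactant end of the path at ωB97M-V/def2-TZVP//B3LYP-D3(BJ)/def2-SVP in the gas phase.

How far have H3-O5, H3-C3 and S1-S8 come at that point? The three forming and breaking bonds have made 57% of their change in bond order at the transition state, on average: by that measure (under 40% early, over 60% late) it is central; where it lies on the way, in per cent of the stretch, is another measure.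

H3-O5 and H3-C3 share the hydrogen H3. Do these two bonds change together, or one after the other? Along the path H3-C3 and H3-O5 change together.

S1-S8 shares no atom with that pair. Where does it stand beside them at the transition state? H3-O5, H3-C3 and S1-S8 are about equally far along at the transition state. Along the path the bonds change in one stage.

From the transition state on, the atoms to watch are again H3, O5, C3, S1 and S8. Then, in the calculation, the point at 75% of the stretch of the path in which the bonds change has an electronic energy at B3LYP-D3(BJ)/def2-SVP in the gas phase of 14.2 kcal/mol above the minimum at the reactant end of the path, with 1.02 Å for H3-O5 (bond order 0.72), 1.74 Å for H3-C3 (0.14), 2.68 Å for S1-S8 (0.23). The path goes on beyond the point at 75% of that stretch: the energy there is still 2.8 kcal/mol above the minimum at the product end of the path. The step has a reaction energy of 11.4 kcal/mol in electronic energy between the minima at the two ends of the path at B3LYP-D3(BJ)/def2-SVP in the gas phase. The def2-SVP basis is too small for the bonds of oxidised sulfur. With the geometries unchanged, a better level, ωB97M-V/def2-TZVP, gives this step a reaction energy of +21.1 kcal/mol.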